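Read off the drawing `CC[C@H:3](C#N)[OH:4]>>CC[C:3](C#N)=[O:4].[H][H]`, the carbon C3 carries an ethyl group, a cyano group, the hydrogen H3 and the oxygen O4, and O4 in turn carries the hydrogen H4. A hydrogen-hydrogen bond forms, a carbon-hydrogen bond breaks, a hydrogen-oxygen bond breaks and a carbon-oxygen single bond becomes a double bond: this pattern the step shares with the other members of its class, steps that start from one molecule, all from two public data sets, all recomputed alike. Membership goes by the changing bonds and by which of them share an atom, not by what else the molecule bears; the largest member has 9 non-hydrogen atoms. The reactant `CC[C@@H:3]([OH:4])C#N` is an alcohol and a nitrile at one carbon: the cyano group is bound to C3 through its own carbon, which is triply bound to nitrogen, and the methylene end of the ethyl group stands next to C3. With its four different substituents, C3 is a stereocentre, drawn with a defined configuration. H3 and H4 sit on neighbouring atoms, one on carbon and one on oxygen, with the C3-O4 bond between them, and in the reactant they are not bonded to each other. In the step, C3-H3 breaks, O4-H4 breaks and the new bond H3-H4 forms, while C3-O4 rises to a double bond. At the saddle point C3, O4, H4 and H3 form a ring of four atoms. One molecule gives two: dihydrogen, `[H][H]`, and propanoyl cyanide, `CC[C:3](=[O:4])C#N`, whose new feature is a carbonyl group, with C3 now bearing the doubly bound O4, the ethyl group and the cyano group, and O4 bearing no hydrogen. Gas phase, electronic energies, barriers from the minimum at the reactant end of the path; the geometries come from B3LYP-D3(BJ)/def2-SVP. This step's barrier reads 93.2 kcal/mol at B3LYP/def2-SVP and 92.4 kcal/mol at B3LYP-D3(BJ)/def2-SVP, a move by -0.8 kcal/mol. Of its class 106 steps are computed alike: for them that move has a median of -0.5 kcal/mol, and eight of ten lie between -1.0 kcal/mol and -0.3 kcal/mol: this step lies inside that span. A small median move, -0.5 kcal/mol: the allowance is what to mind; the barrier at B3LYP-D3(BJ)/def2-SVP of a next step computed alike is estimated by its barrier at B3LYP/def2-SVP with the class's median added, give or take 0.5 kcal/mol: of the steps counted, eight of ten or more bear that out. This step itself: 93.2 kcal/mol at B3LYP/def2-SVP against 92.4 kcal/mol at B3LYP-D3(BJ)/def2-SVP, 0.8 kcal/mol apart; with the median added 92.7 kcal/mol, 0.3 kcal/mol apart: within the allowance. The 106 steps counted include this step.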